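`C[C:6](C(F)(F)F)=[CH2:7].CC(C)[C:3](=[O:2])[O:5][OH:4]`

In the alkene, C6 bears a methyl group and a trifluoromethyl group and is double-bonded to the methylene end C7. In the peracid, C3 bears an isopropyl group, the carbonyl oxygen O2 and O5; O5 is bonded to O4, and O4 carries H4. The step is drawn as `C[C:6](C(F)(F)F)=[CH2:7].CC(C)[C:3](=[O:2])[O:5][OH:4]>>C[C@:6]1(C(F)(F)F)[CH2:7][O:4]1.CC(C)[C:3]([OH:2])=[O:5]`. The step drawn here, read from left to right, is an epoxidation of an alkene by a peracid (the Prilezhaev reaction). Three bonds form, C7-O4, C6-O4 and H4-O2, and two break, O4-H4 and O4-O5. The product `C[C@]1(C(F)(F)F)CO1` holds a three-membered ring, and `CC(C)C(=O)O` is the carboxylic acid.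

From these structures one would expect the trifluoromethyl group on C6 to pull electron density out of the double bond. The barrier should then lie clearly above that of a simple methyl-substituted alkene. The forecaster reasoned that O4 would reach the unsubstituted terminus C7 first, and that the transfer of H4 from O4 to O2 would lag the oxygen transfer. The transition state should be central, with the peroxide bond stretched and the new carbon-oxygen bonds partly made. The path should also run in two stages: closure of both carbon-oxygen bonds with peroxide cleavage, then the shift of the proton to O2.

For energies, unless something else is named, an energy here is an electronic energy at B3LYP-D3(BJ)/def2-SVP in the gas phase and a barrier is counted from the complex of the two partners. By bond order is meant the Wiberg bond order in the IAO basis, by charge the IAO charge. Attention goes to O4 and its distances to C7 and C6. 2% into the stretch of the path in which the bonds change, the electronic energy at B3LYP-D3(BJ)/def2-SVP in the gas phase stands at 10.9 kcal/mol above the complex of the two partners; C7-O4 is 2.42 Å long (bond order 0.05), C6-O4 is 2.43 Å long (0.05), H4-O2 is 1.69 Å long (0.11), O4-H4 is 0.99 Å long (0.74), O4-O5 is 1.47 Å long (0.92).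

Where does the transition state lie? The transition state comes at 45% of the stretch of the path in which the bonds change. The blind forecast that the transition state would be central does not hold: the several forming and breaking bonds have made 31% of their change in bond order at the transition state, on average: by that measure (under 40% early, over 60% late) it is early; where it lies on the way, in per cent of the stretch, is another measure. For the height of this saddle point the calculation gives a barrier of 32.0 kcal/mol at ωB97M-V/def2-TZVP//B3LYP-D3(BJ)/def2-SVP in the gas phase, in electronic energy, above the complex of the two partners. Beside it stands a barrier of 23.2 kcal/mol at B3LYP-D3(BJ)/def2-SVP in the gas phase, in electronic energy, above the complex of the two partners. The blind forecast of 21.0 kcal/mol for the barrier in electronic energy above the complex of the two partners at B3LYP-D3(BJ)/def2-SVP in the gas phase was 2.2 kcal/mol too low.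

The next place to look is O4-O5, along with H4 between O4 and O2. 50% into the stretch of the path in which the bonds change, the electronic energy at B3LYP-D3(BJ)/def2-SVP in the gas phase stands at 22.9 kcal/mol above the complex of the two partners; C7-O4 is 1.96 Å long (bond order 0.42), C6-O4 is 2.00 Å long (0.35), H4-O2 is 1.52 Å long (0.21), O4-H4 is 1.04 Å long (0.66), O4-O5 is 1.91 Å long (0.44). From the point at 50% of that stretch the energy has 73.7 kcal/mol yet to fall to the minimum at the product end of the path. The calculation finds a reaction energy of -50.8 kcal/mol at B3LYP-D3(BJ)/def2-SVP in the gas phase, in electronic energy, between the minima at the two ends of the path.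

Do the bonds change together or one after the other? Along the path O4-H4 lags behind O4-O5. Along the path H4-O2 and O4-H4 change together. For the sequence of C7-O4 and O4-H4, the blind forecast that C7-O4 would change before O4-H4 along the path has the numbers leaning its way: they put C7-O4 ahead, though not by enough on every measure for a firm call. The forecast that the path would run in two stages does not hold: along the path the bonds change in one stage.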